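I start with what the forecaster had in hand. It saw the structures, the bonds that change, the level and the medium. It saw no number of the calculation. I take the same seat and look at the step as drawn: `c1ccc(C[NH2+:5][BH3-:1])cc1.[CH2:4]=[O:8]>>c1ccc(C[NH:5][BH2:1])cc1.[CH3:4][OH:8]`.

As drawn, from left to right, this step is a transfer of two hydrogens from an amine borane to a carbonyl group.

Partner A is `[BH3-:1][NH2+:5]Cc1ccccc1`, which bears B1, N5, H1 and H5, and partner B is `[CH2:4]=[O:8]`, which bears C4 and O8.

I read partner A atom by atom. A benzyl group sits on N5. N5 also carries H5 and is bonded to B1. B1 carries H1 and two further hydrogens. N5 is drawn with a formal positive charge, and B1 with a formal negative one. Partner B is simple: C4 carries two hydrogens and is double-bonded to O8.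

Now I list the drawn changes, one at a time. B1-H1 breaks. H1-C4 forms. H5-N5 breaks. H5-O8 forms. That makes two bonds broken and two formed. C4-O8 drops to a single bond. On the right of the arrow stand `BNCc1ccccc1` and `CO`. The formal charges are gone from the drawn products. I commit to that reading and go on.

Next I follow the forecaster. The forecaster assumed that H1 would travel as a hydride and H5 as a proton. The forecaster judged that the driving force would be large. The forecaster concluded that the transition state should lie early. The forecaster expected the weaker and longer B1-H1 to stretch appreciably. The forecaster argued that O8 would accept the proton only once the hydride had begun to arrive. The forecaster expected H5-N5 to stretch only slightly for that reason. The forecaster reasoned that the barrier should combine an electronic climb with an entropic penalty. That penalty would come from the freedom lost when two separate molecules meet in one transition state.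

Those are the expectations on the table. Now I turn to the calculation. The level is ωB97M-V/def2-TZVP//B3LYP-D3(BJ)/def2-SVP in the gas phase and the energies are given in free energy (harmonic, 1 M), unless something else is named; a barrier is counted from the separated molecules.

I begin with the two ends of the step. Between them the calculation arrives at a -25.1 kcal/mol reaction energy in free energy (harmonic, 1 M) between the separate, relaxed molecules of the two sides at ωB97M-V/def2-TZVP//B3LYP-D3(BJ)/def2-SVP in the gas phase.

Then I ask what lies between those ends. The path has a single stage.

For the pass itself I get a barrier in free energy (harmonic, 1 M) above the separated molecules at ωB97M-V/def2-TZVP//B3LYP-D3(BJ)/def2-SVP in the gas phase that comes to 12.2 kcal/mol.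

The blind forecast of 24.0 kcal/mol for the barrier in free energy (harmonic, 1 M) above the separated molecules at ωB97M-V/def2-TZVP//B3LYP-D3(BJ)/def2-SVP in the gas phase came out 11.8 kcal/mol too high.

I leave the energies now and go to the geometry, bond by bond. I take the bond that H5 leaves. The optimised structures have H5-N5 measuring 1.03 Å at the reactant end of the path, then H5-N5 measuring 1.13 Å at the transition state.

The forecast of 1.12 Å for H5-N5 came out 0.01 Å too short, which counts as a hit.

The bond that H1 leaves comes next. Here the optimised structures have B1-H1 measuring 1.23 Å at the reactant end of the path, then B1-H1 measuring 1.38 Å at the transition state.

The forecast of 1.40 Å for B1-H1 came out 0.02 Å too long, which counts as a hit.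

I still owe the two bonds that form. The saddle point has H1-C4 measuring 1.38 Å and H5-O8 measuring 1.40 Å. Their end values are H1-C4 measuring 1.11 Å at the product end of the path and H5-O8 measuring 0.97 Å.

Distances alone leave me short of a full account of the bonding, so I switch to another measure. By bond order is meant the Wiberg bond order in the IAO basis, by charge the IAO charge, at B3LYP-D3(BJ)/def2-SVP.

I compare the two bonds that break. The bond order of B1-H1 at the transition state, 0.50, is smaller than that of H5-N5, 0.62.

I do the same for the two bonds that form. The bond order of H1-C4 at the transition state, 0.44, is larger than that of H5-O8, 0.26.

Two bonds between heavy atoms belong here too. The transition state has a bond order of 1.40 for C4-O8 at the transition state and a bond order of 0.91 for B1-N5.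

Now the charge on each partner. Partner A has given up 0.29 e of charge at the transition state, and partner B has taken up 0.29 e of charge at the transition state.

I also look at the frontier orbitals of the two partners. The gap from the HOMO of partner A to the LUMO of partner B at B3LYP-D3(BJ)/def2-SVP, 6.0 eV, is smaller than the gap from the HOMO of partner B to the LUMO of partner A at B3LYP-D3(BJ)/def2-SVP, 6.3 eV.

How far has each bond come at the saddle point? I go through H1 and its two bonds. H1-C4 has made 45% of its change in bond order at the transition state, and B1-H1 has made 47% of its change in bond order.

I go through H5 and its two bonds in the same way. H5-O8 has made 28% of its change in bond order, and H5-N5 has made 28% of its change in bond order.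

One average remains for me to note. The four forming and breaking bonds have made 37% of their change in bond order on average.

The calculation adds a synchronicity of 0.83 at the transition state.

The blind forecast that the transition state would be early holds: the saddle point is early.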